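In `COC(OC)[CH2:4][C:1](C)(C)[S@:2](C)=[O:8]>>COC(OC)[CH:4]=[C:1](C)C.C[S:2][OH:8]`, O8-H4 is the bond to be made, and C4-H4 and C1-S2 are the bonds to be broken. The step drawn here, read from left to right, is a sulfoxide syn elimination. The reactant is a sulfoxide in which S2 is a stereocentre as drawn and carries a methyl group, O8 and C1. C1 bears two methyl groups besides S2 and C4. C4 is a methylene carbon, holding H4 and one further hydrogen, and it is joined to a carbon that bears two methoxy groups and a hydrogen. H4 passes from C4 to O8. C4-C1 rises to a double bond, which gives the alkene `COC([CH:4]=[C:1](C)C)OC`, a trisubstituted alkene with the dimethoxy-bearing carbon on C4. The sulfur-oxygen bond, drawn double in the reactant, is drawn single in the second product, the sulfenic acid `C[S:2][OH:8]`, where O8 holds the former H4. A solvent model enters by single points alone, on the geometries optimised in the gas phase; barriers are told in electronic energy, at B3LYP-D3(BJ)/def2-SVP; as its zero a barrier has the reactant at its lowest located minimum. This step has a barrier of 21.3 kcal/mol in the gas phase and one of 23.2 kcal/mol in a conductor-like polarizable continuum model of acetonitrile, and the shift is +1.9 kcal/mol. Across the 106 steps counted in this class, the barrier shifts by a median of +2.0 kcal/mol, in eight of ten steps by +0.8 kcal/mol to +3.0 kcal/mol; this step belongs to those counted and lies within that span. With a further step of the class in view, its barrier in the gas phase plus 2.0 kcal/mol stands for the one in the conductor-like model of acetonitrile, in most cases within 1.2 kcal/mol, the farthest that the span runs from its median; the margin speaks of the shift alone and leaves open whether the continuum model is right; with 1.2 kcal/mol of margin on 2.0 kcal/mol, eight cases of ten share the sign of the shift, while its size runs from +0.8 kcal/mol to +3.0 kcal/mol. Carried out on this step, the rule gives 21.3 kcal/mol plus 2.0 kcal/mol, that is 23.3 kcal/mol, while the conductor-like model of acetonitrile gives 23.2 kcal/mol; the two lie 0.1 kcal/mol apart, inside the margin; with nothing added the gap would be 1.9 kcal/mol.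

How often such an estimate holds was counted on some computed cases of the class; for further cases it may hold less often.

With the geometries unchanged, a better level, ωB97M-V/def2-TZVP, gives this step a gas-phase barrier of 33.0 kcal/mol.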